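`CC[C@@H:4]([OH:6])[CH2:7][CH:8]=[O:3]`

A: Start with the ring of atoms in which the bonds change: H6, O6, C4, C7, C8 and O3. At the saddle point these reacting atoms form a ring of six.

B: Show me the molecule.

A: The reactant is `CC[C@@H:4]([OH:6])[CH2:7][CH:8]=[O:3]`. The hydroxyl group stands on C4, the methylene carbon C7 links C4 to the aldehyde carbon C8, and C8 carries O3.

B: And what happens around that ring?

A: O6-H6 breaks and O3-H6 forms, which moves the hydrogen from one oxygen to the other. C4-C7 breaks, so the chain falls into two molecules. C4-O6 rises to a double bond, C7-C8 rises to a double bond, and C8-O3 drops to a single bond. What leaves is the aldehyde `CCC=O` and the enol `C=CO`.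

B: Two bonds break and one forms. How high is the barrier, and how does the answer depend on the level that is asked?

A: The convention comes before any energy: the level is B3LYP-D3(BJ)/def2-SVP in the gas phase and the energies are given in electronic energy, unless something else is named; a barrier is counted from the minimum at the reactant end of the path. The saddle point and the minima on both sides were optimised there, and the other levels are single points on those geometries.

B: Then the shifts. What does leaving out the dispersion correction do?

A: Here going from B3LYP-D3(BJ)/def2-SVP to B3LYP/def2-SVP//B3LYP-D3(BJ)/def2-SVP, in electronic energy in the gas phase, moves the barrier, counted from the minimum at the reactant end of the path, by 0.6 kcal/mol, which counts as about the same.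

B: And the remaining level?

A: In that case going from B3LYP-D3(BJ)/def2-SVP to ωB97M-V/def2-TZVP//B3LYP-D3(BJ)/def2-SVP, in electronic energy in the gas phase, raises the barrier, counted from the minimum at the reactant end of the path, by 5.1 kcal/mol.

B: Now the barriers themselves, in the same order of levels.

A: In the calculation, on the geometries optimised at B3LYP-D3(BJ)/def2-SVP, the saddle point's and those of the minima on both sides, the barrier in electronic energy above the minimum at the reactant end of the path in the gas phase comes to 34.0 kcal/mol at B3LYP-D3(BJ)/def2-SVP, 34.6 kcal/mol at B3LYP/def2-SVP and 39.1 kcal/mol at ωB97M-V/def2-TZVP.

B: What does the fragmentation cost between the two end minima?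

A: The geometry's own level yields a 16.3 kcal/mol reaction energy in electronic energy between the minima at the two ends of the path at B3LYP-D3(BJ)/def2-SVP in the gas phase. Next comes a 14.4 kcal/mol reaction energy in electronic energy between the minima at the two ends of the path at B3LYP/def2-SVP//B3LYP-D3(BJ)/def2-SVP in the gas phase. The third value is an 18.2 kcal/mol reaction energy in electronic energy between the minima at the two ends of the path at ωB97M-V/def2-TZVP//B3LYP-D3(BJ)/def2-SVP in the gas phase.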